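Notes to self on the forecast-versus-calculation check for `[H]/[N:9]=[CH:2]/[O:1][CH:6]=[O:7]>>[O+:7]#[C-:6].[NH2:9][CH:2]=[O:1]`.

The forecaster thought at once of a fragmentation in which several bonds would change within one cyclic array. Reading the drawn structures: the reactant `[H]/[N:9]=[CH:2]/[O:1][CH:6]=[O:7]` carries a formyl group on O1, and O1 sits on C2, which is double-bonded to N9. The products are `[C-:6]#[O+:7]` and `[NH2:9][CH:2]=[O:1]`. H6 has to leave the formyl carbon, meaning C6-H6 breaks. The same hydrogen ends up on nitrogen, meaning N9-H6 forms. The ester link O1-C6 breaks, and that sets the carbon monoxide free. The reacting atoms H6, C6, O1, C2 and N9 close a ring of five atoms at the transition state.

On the barrier, the forecaster reasoned that breaking a formyl carbon-hydrogen bond would be costly in itself. It also expected the five-membered ring to force a bent hydrogen transfer. The forecaster judged that the driving force should be good, since an amide would come out of the imidate and the departing carbon monoxide would need few adjustments. It still expected a barrier of the size it associated with carbon-hydrogen cleavage in a small cyclic array, perhaps trimmed somewhat by amide stabilisation that might develop at the saddle point.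

On the geometry, the forecaster pictured the hydrogen near the midpoint of its travel. It reasoned that the carbon-hydrogen bond would have to be well broken before carbon monoxide could leave, so the hydrogen should sit a bit closer to nitrogen than to carbon. The overall position of the transition state was expected to be central.

Now what the calculation gives, geometry before energy. The reactant minimum has C6-H6 measuring 1.11 Å at the reactant end of the path and O1-C6 measuring 1.38 Å. The saddle point shows lengths of 1.37 Å for N9-H6 and 1.32 Å for C6-H6 and 1.80 Å for O1-C6 at the transition state. It carries a single imaginary frequency of 1403i cm-1. Looking at what moves in that mode, N9-H6 makes up 55% of the stretching of the three forming and breaking bonds in the imaginary mode, and C6-H6 makes up 43% of the stretching of the three forming and breaking bonds in the imaginary mode. For the ester link, O1-C6 makes up 1% of the stretching of the three forming and breaking bonds in the imaginary mode.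

A word on definitions before the electronic side: the bond orders are of Wiberg's kind, in the IAO basis and the charges are IAO charges, at B3LYP-D3(BJ)/def2-SVP. For the hydrogen's two bonds, N9-H6 has made 40% of its change in bond order at the transition state, and C6-H6 has made 39% of its change in bond order. For the third bond, O1-C6 has made 51% of its change in bond order. As an overall figure, on average the three forming and breaking bonds stand at 43% of their change in bond order. The two bonds that are being given up can be set side by side: the bond order of C6-H6 at the transition state, 0.55, and that of O1-C6, 0.50, are about the same. On these figures and the lengths above, the guess that C6-H6 would be well broken first, with the hydrogen closer to nitrogen, did not hold. The moving hydrogen goes from a charge of 0.13 e on H6 at the reactant end of the path to a charge of 0.23 e on H6 at the transition state. As for the profile, the path has a single stage.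

Now the energies, with the convention stated once: unless something else is named, an energy here is an electronic energy at M06-2X/def2-TZVP on geometries from B3LYP-D3(BJ)/def2-SVP in the gas phase, and a barrier is counted from the minimum at the reactant end of the path. The calculation gives a barrier of 33.1 kcal/mol in electronic energy above the minimum at the reactant end of the path at M06-2X/def2-TZVP//B3LYP-D3(BJ)/def2-SVP in the gas phase. For the whole step it gives a reaction energy of -10.8 kcal/mol in electronic energy between the minima at the two ends of the path at M06-2X/def2-TZVP//B3LYP-D3(BJ)/def2-SVP in the gas phase.

Verdicts, item by item. On the energy, the blind forecast of 50.0 kcal/mol for the barrier in electronic energy above the minimum at the reactant end of the path at M06-2X/def2-TZVP//B3LYP-D3(BJ)/def2-SVP in the gas phase came out 16.9 kcal/mol too high. On where the saddle point lies, the blind forecast that the transition state would be central holds: the saddle point is central. On the bond to nitrogen, the blind forecast of 1.30 Å for N9-H6 at the transition state came out 0.07 Å too short, which counts as a hit. On the bond to carbon, the forecast of 1.38 Å for C6-H6 came out 0.06 Å too long, which counts as a hit.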